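In the step `N[c:7]1[cH:9][cH:5][nH][cH:1]1>>N[C:7]1=[CH:9][CH:5]2N[CH:1]12`, the reactant is a five-membered ring of four carbon atoms and one nitrogen atom, and an amino group sits on C7. A carbon-carbon bond forms, an aromatic carbon-carbon bond becomes a double bond, two aromatic carbon-carbon bonds become single bonds and two aromatic carbon-nitrogen bonds become single bonds: this step and the other members of its class, steps that start from one molecule, taken from two public data sets and computed anew, share this pattern of bonds. Membership goes by the changing bonds and by which of them share an atom, not by what else the molecule bears; the largest member has 9 non-hydrogen atoms. C1, C5 and C9 each bear one hydrogen. The ring nitrogen also bears one hydrogen and stands between C1 and C5. C7 is bonded to C1 and C9, and C9 is bonded to C5, so the carbon path round the ring from C1 to C5 runs over C7 and C9. The two carbons flanking the ring nitrogen are the atoms that join, as the new bond C1-C5 forms. C7-C9 rises to a double bond. C7-C1 drops to a single bond, and C5-C9 drops to a single bond. The product is bicyclic: a four-membered ring of C1, C5, C9 and C7 shares the new bond with a three-membered ring of C1, C5 and the nitrogen. C1 and C5 now each bear two carbon neighbours, the nitrogen and a hydrogen, and the amino group stands on a doubly bonded carbon. Barriers from the minimum at the reactant end of the path, in electronic energy, in the gas phase, on geometries optimised at B3LYP-D3(BJ)/def2-SVP. This step's barrier reads 99.8 kcal/mol at B3LYP-D3(BJ)/def2-SVP and 97.6 kcal/mol at ωB97M-V/def2-TZVP, a move by -2.2 kcal/mol. The class's own record, 60 steps computed alike: a median move of -2.7 kcal/mol, eight of ten from -3.5 kcal/mol to -1.8 kcal/mol: this step lies inside that span. What carries over to a next step computed alike is the barrier at B3LYP-D3(BJ)/def2-SVP plus the class's median, with an allowance of 0.9 kcal/mol, as an estimate of the barrier at ωB97M-V/def2-TZVP: it held in eight of ten or more of these steps. Taken as it is, this step's barrier at B3LYP-D3(BJ)/def2-SVP misses the one at ωB97M-V/def2-TZVP by 2.2 kcal/mol; the sum with the median, 97.1 kcal/mol, is 0.5 kcal/mol off, within the allowance. This step is one of the 60 steps counted.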